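`O=[N+]([O-])c1cccc(/[CH:6]=[CH:4]\[CH2:8][O:1][C:2]#[N:9])c1>>O=[N+]([O-])c1cccc([C@@H:6]([N:9]=[C:2]=[O:1])[CH:4]=[CH2:8])c1`

`C1CCC(/[CH:6]=[CH:4]\[CH2:8][O:1][C:2]#[N:9])C1>>C1CCC([C@@H:6]([N:9]=[C:2]=[O:1])[CH:4]=[CH2:8])C1`

The pair shown is made of two reactions of a single class: from left to right as drawn, a [3,3]-sigmatropic rearrangement of an allylic cyanate or thiocyanate to an isocyanate or isothiocyanate each time.

The 3-nitrophenyl member and the cyclopentyl member share the same six labelled atoms, C6, C4, C8, O1, C2 and N9, and the same change of connectivity among them. On the left-hand side of each reaction these atoms form an open chain: an alkene carbon pair, C6 and C4, then the methylene carbon C8, then the oxygen O1 of a cyanate group whose carbon C2 ends in the nitrogen N9. On the right-hand side of each reaction, C6 carries an isocyanate group through N9, and C4 and C8 form a terminal vinyl group on C6. N9-C6 forms and O1-C8 breaks. C4-C6 drops to a single bond, C8-C4 rises to a double bond, C2-O1 rises to a double bond, and N9-C2 drops to a double bond.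

The one group changed is the substituent on C6, an atom whose bonds change. In the 3-nitrophenyl member, a ring carbon of a six-membered benzene ring is bonded to C6, and the nitro group stands on a ring carbon separated from that one by a single ring atom. In the cyclopentyl member, a carbon of a saturated five-membered ring is bonded to C6. On the left-hand side this group stands on an alkene carbon; on the right-hand side it stands on the carbon bearing N9 and C4.

The reaction energies compared are electronic ones, for the gas phase; the same structures, those optimised at B3LYP-D3(BJ)/def2-SVP, are used at both levels; either member's reaction energy is a difference between the reactant and the product, each at its lowest located minimum: right-hand side less left-hand side; lower means further towards the negative; at 1.0 kcal/mol or less apart, two reaction energies are too close to call.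

At B3LYP/def2-SVP the 3-nitrophenyl member shows a reaction energy of -28.0 kcal/mol, the cyclopentyl member one of -28.3 kcal/mol, 0.3 kcal/mol from each other: no lower member is named.

The 3-nitrophenyl member's reaction energy at B3LYP-D3(BJ)/def2-SVP amounts to -27.9 kcal/mol, the cyclopentyl member's to -30.2 kcal/mol, so that the cyclopentyl member lies 2.3 kcal/mol lower.

The difference, the cyclopentyl member's reaction energy less the 3-nitrophenyl member's, is what a formal exchange would cost or give: the cyclopentyl member's reaction forwards together with the 3-nitrophenyl member's backwards.

The step from B3LYP/def2-SVP to B3LYP-D3(BJ)/def2-SVP changes the reaction energy of the 3-nitrophenyl member by +0.1 kcal/mol and that of the cyclopentyl member by -1.9 kcal/mol; that takes the difference from -0.3 kcal/mol to -2.3 kcal/mol: a change of 2.0 kcal/mol.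

For 206 pairs from 148 reactions of the class, the median shift of a reaction energy is 1.0 kcal/mol in size, the median change of a difference 0.7 kcal/mol; eight in ten differences change by 1.4 kcal/mol or less; a lower member can be named at B3LYP/def2-SVP in 144 pairs: at B3LYP-D3(BJ)/def2-SVP the same member is lower in 125, the other in none, and the call is too close in 19; this pair was itself counted.

Looking ahead to the next pair of this class, the difference at B3LYP-D3(BJ)/def2-SVP can be put equal to the one at B3LYP/def2-SVP, a rule that is off by 1.4 kcal/mol or less eight times out of ten; of the 144 ranked pairs the ranking survives in 125; for a single reaction energy the median shift is 1.0 kcal/mol, above the difference's 0.7 kcal/mol yet under two times that; whether either level is right in itself, these counts do not say.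

Held against that rule, this pair's difference changes by 2.0 kcal/mol, outside the rule's 1.4 kcal/mol; at B3LYP/def2-SVP no lower member can be named, while at B3LYP-D3(BJ)/def2-SVP the cyclopentyl member lies lower.

How often such an estimate holds was counted on some computed cases of the class; for further cases it may hold less often.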